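The bonds to be made and broken are those of the labelled reaction `COC(=O)[C:4]1=[C:10](F)[C@@H:9]2[CH:2]=[CH:1][C@H:8]1[CH2:11][CH2:3]2>>COC(=O)[c:4]1[c:10](F)[cH:9][cH:2][cH:1][cH:8]1.[CH2:11]=[CH2:3]`. As drawn, from left to right, this step is a retro-Diels-Alder loss of an alkene from a bicyclooctadiene to an arene. C9-C3 and C8-C11 are the two bonds that break, and no bond forms between atoms that were apart in the reactant. The reactant is a bicyclic diene with C8 and C9 as its bridgeheads, each bearing one hydrogen. Three two-carbon bridges join them. In the first, C4 carries the methyl ester group and C10 carries the fluorine, with C4 bonded to C8 and C10 bonded to C9. In the second, C1 and C2 each bear one hydrogen, with C1 bonded to C8 and C2 bonded to C9. The third is made of two methylene carbons, C11 on C8 and C3 on C9. This third bridge leaves as ethene, in which C11-C3 rises to a double bond. The other two bridges and the bridgeheads stay behind as the ring carbons of the arene `COC(=O)[c:4]1[cH:8][cH:1][cH:2][cH:9][c:10]1F`, and C8 and C9 each bear one hydrogen there. The structures are the gas-phase ones throughout, and a solvent model is laid on them in single-point calculations; barriers are told in electronic energy, at B3LYP-D3(BJ)/def2-SVP; a barrier is counted from the reactant at its lowest located minimum. From the gas phase to a conductor-like polarizable continuum model of acetonitrile this step's barrier goes from 30.0 kcal/mol to 29.7 kcal/mol: a change of -0.3 kcal/mol. Among the steps counted for the class, 158 in all, the median of the shifts is -0.7 kcal/mol, and -1.2 kcal/mol to -0.1 kcal/mol is the span of eight in ten; this step is one of the counted; it lies within that span. With a further step of the class in view, the barrier in the gas phase less 0.7 kcal/mol serves as the estimate of the one in the conductor-like model of acetonitrile, plus or minus 0.6 kcal/mol (so far does the span reach from its median); that margin is on the change of medium alone; more than half of the median shift is margin here (0.6 kcal/mol of 0.7 kcal/mol): the direction carries to a further step, the size much less so. Worked through for this step, 30.0 kcal/mol less 0.7 kcal/mol equals 29.3 kcal/mol; the barrier computed in the conductor-like model of acetonitrile is 29.7 kcal/mol; the gap, 0.4 kcal/mol, lies inside the margin; with nothing taken off the gap would be 0.3 kcal/mol: on this step the rule does worse than leaving the barrier as it is.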